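The question: for the step `O=c1o[cH:2][cH:4][cH:3][cH:7]1.COC[C:5](C)=[CH2:9]>>COC[C@@:5]1(C)[C@@H:2]2OC(=O)[C@@H:7]([CH:3]=[CH:4]2)[CH2:9]1`, how high is the barrier, how long are the two forming bonds at the transition state, and where on the path does that transition state stand?

At first sight the forecaster thought that the lactone ring would be polarized, with the ring oxygen pushing density toward C2 and the carbonyl group pulling it away from C7, but this is probably backwards, as conjugation lets the ring oxygen enrich C7 and the carbonyl group deplete C2. As drawn, from left to right, this step is a Diels-Alder reaction of a 2-pyrone with an alkene. Partner A is `O=c1[cH:7][cH:3][cH:4][cH:2]o1`, which bears C2, C3, C4 and C7, and partner B is `[CH2:9]=[C:5](C)COC`, which bears C5 and C9.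

The drawing settles the connections. The ring of partner A holds five carbons and one oxygen. C2 is bonded to the ring oxygen and C7 to the carbonyl carbon. The alkene of partner B has a methylene end at C9, and C5 carries a methyl group and a methoxymethyl group. Two bonds form, C7-C9 and C2-C5. In the drawn product C3-C4 rises to a double bond, C7-C3 and C4-C2 drop to single bonds, and C9-C5 drops to a single bond.

The forecaster mistook C7 for the electrophilic end of partner A, which in this 2-pyrone is C2. It expected C9 to be the nucleophilic end of partner B, since the two groups on C5 would polarize the alkene the other way. On the forecaster's premises, C7-C9 should be the first contact and the more advanced bond at the transition state. The forecaster argued that C5 would become quaternary on approaching the oxygen-bearing C2 and that this contact should lag. The forecaster pictured an asynchronous transition state with C7-C9 short and C2-C5 stretched. The forecaster reasoned that partner A would have to give up the delocalization of its lactone ring and that partner B would bring no strong acceptor. Both costs should show in the barrier. The forecaster concluded that the transition state would be central on the path, with one bond advanced and the other lagging.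

Now the calculation. The saddle point of this step has a single imaginary frequency of 490i cm-1. Along the path the bonds change in one stage.

At the methylene end the optimised structure has C7-C9 measuring 2.21 Å at the transition state. The forecast of 2.15 Å for C7-C9 proved 0.06 Å too short, which counts as a hit.

At the substituted carbon the same structure has C2-C5 measuring 2.20 Å. The forecast of 2.55 Å for C2-C5 proved 0.35 Å too long.

The product has C7-C9 measuring 1.56 Å at the product end of the path and C2-C5 measuring 1.56 Å.

How far have the bonds come at the saddle point? By bond order is meant the Wiberg bond order in the IAO basis, by charge the IAO charge, at B3LYP-D3(BJ)/def2-SVP. The forming bonds carry a C7-C9 bond order of 0.39 at the transition state and a C2-C5 bond order of 0.36. Around the ring the structure shows a C3-C4 bond order of 1.48, a C7-C3 bond order of 1.36 and a C4-C2 bond order of 1.35. The alkene bond has a C9-C5 bond order of 1.45. C7-C9 has covered 40% of the way to its product bond order, and C2-C5 has covered 39% of the way to its product bond order. Along the path C7-C9 and C2-C5 change together. At the transition state, C7-C9 and C2-C5 are about equally far along, with a synchronicity of 0.98 at the transition state. The two forming bonds have made 39% of their change in bond order on average at the transition state. The blind forecast that the transition state would be central does not hold: this is an early transition state.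

The energies remain. What follows is electronic energy at ωB97M-V/def2-TZVP on geometries from B3LYP-D3(BJ)/def2-SVP in the gas phase, with each barrier counted from the complex of the two partners, wherever nothing else is named.

The frontier orbitals of the two partners come next: the gap from the HOMO of partner B to the LUMO of partner A at B3LYP-D3(BJ)/def2-SVP, 4.9 eV, is smaller than the gap from the HOMO of partner A to the LUMO of partner B at B3LYP-D3(BJ)/def2-SVP, 7.0 eV. At the saddle point, partner B has given up 0.05 e of charge at the transition state, and partner A has taken up 0.05 e of charge at the transition state.

The cost of this geometry can be split over the two partners. The 21.9 kcal/mol of electronic energy to distort partner A, the 13.6 kcal/mol of electronic energy to distort partner B and the electronic interaction energy of -21.0 kcal/mol between them add up to the barrier of 14.5 kcal/mol in electronic energy above the separated molecules at B3LYP-D3(BJ)/def2-SVP in the gas phase.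

The step as a whole comes with a reaction energy of -25.5 kcal/mol at ωB97M-V/def2-TZVP//B3LYP-D3(BJ)/def2-SVP in the gas phase, in electronic energy, between the minima at the two ends of the path.

The climb itself comes out as a 25.7 kcal/mol barrier at ωB97M-V/def2-TZVP//B3LYP-D3(BJ)/def2-SVP in the gas phase, in electronic energy, above the complex of the two partners. The blind forecast of 27.0 kcal/mol for the barrier in electronic energy above the complex of the two partners at ωB97M-V/def2-TZVP//B3LYP-D3(BJ)/def2-SVP in the gas phase proved 1.3 kcal/mol too high, which counts as a hit.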